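The reactant `O=[c:8]1[o:5][n:9][c:2](-[c:6]2ccc(-c3ccoc3)o2)[o:1]1` holds a five-membered ring with a carbonyl group in it. The carbonyl carbon C8 is bonded to O1 and O5, O5 to N9, N9 to C2, and C2 to O1. C2 also bears the furan carbon C6, and that furan ring carries a second furan ring. What changes? The step as drawn is `O=[c:8]1[o:5][n:9][c:2](-[c:6]2ccc(-c3ccoc3)o2)[o:1]1>>O=[C:8]=[O:5].c1cc(-c2cc[c:6]([N:9]=[C:2]=[O:1])o2)co1`. The step drawn here, read from left to right, is a loss of carbon dioxide from a dioxazolone to an isocyanate (the Lossen type). C6-N9 forms; C6-C2, N9-O5 and C8-O1 break. C8, O5 and the carbonyl oxygen leave as carbon dioxide, and N9, C2 and O1 stay behind as the isocyanate group on C6.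

What would one expect from these structures alone? The forecaster reasoned that the furan carbon C6 was well suited to bridge C2 and N9. It argued that the furan oxygen and the second furan ring should stabilise partial positive character at C6. Against that, the forecaster judged that three bonds breaking at once and a distorted ring would cost energy. The forecaster reasoned that the weak nitrogen-oxygen bond would be traded for the strong double bonds of carbon dioxide and the isocyanate. The forecaster concluded that the step should run downhill.

On which scale should any of this be tested? What follows is electronic energy at ωB97M-V/def2-TZVP on geometries from B3LYP-D3(BJ)/def2-SVP in the gas phase, with each barrier counted from the reactant at its lowest located minimum, wherever nothing else is named. How high is the saddle point on that scale? The calculation finds a barrier of 43.4 kcal/mol at ωB97M-V/def2-TZVP//B3LYP-D3(BJ)/def2-SVP in the gas phase, in electronic energy, above the reactant at its lowest located minimum. For the height of the saddle point, the blind forecast of 31.0 kcal/mol for the barrier in electronic energy above the reactant at its lowest located minimum at ωB97M-V/def2-TZVP//B3LYP-D3(BJ)/def2-SVP in the gas phase came out 12.4 kcal/mol too low.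

Is that the one figure to quote? The next term to ask about is zero-point energy, and the saddle point then stands at a barrier of 40.5 kcal/mol at ωB97M-V/def2-TZVP//B3LYP-D3(BJ)/def2-SVP in the gas phase, in electronic energy with zero-point energy, above the reactant at its lowest located minimum. Enthalpy places it at a barrier of 41.1 kcal/mol at ωB97M-V/def2-TZVP//B3LYP-D3(BJ)/def2-SVP in the gas phase, in enthalpy, above the reactant at its lowest located minimum. The free energy of activation is the free-energy gap between the saddle point and the reactant, the quantity that fixes the rate of the step. Harmonic free energy yields a barrier of 39.6 kcal/mol at ωB97M-V/def2-TZVP//B3LYP-D3(BJ)/def2-SVP in the gas phase, in free energy (harmonic, 1 atm), above the reactant at its lowest located minimum. The low modes, handled after Grimme, give a barrier of 39.8 kcal/mol at ωB97M-V/def2-TZVP//B3LYP-D3(BJ)/def2-SVP in the gas phase, in free energy (low modes after Grimme, 1 atm), above the reactant at its lowest located minimum. What of the standard state? The molar choice gives a barrier of 39.6 kcal/mol at ωB97M-V/def2-TZVP//B3LYP-D3(BJ)/def2-SVP in the gas phase, in free energy (harmonic, 1 M), above the reactant at its lowest located minimum. With the low modes after Grimme it stands at a barrier of 39.8 kcal/mol at ωB97M-V/def2-TZVP//B3LYP-D3(BJ)/def2-SVP in the gas phase, in free energy (low modes after Grimme, 1 M), above the reactant at its lowest located minimum.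

Where does the count start? The path has a starting point of its own, and from there the climb comes out as a barrier of 42.7 kcal/mol at ωB97M-V/def2-TZVP//B3LYP-D3(BJ)/def2-SVP in the gas phase, in electronic energy, above the minimum at the reactant end of the path.

And where does the step lead? The path ends with a -41.9 kcal/mol reaction energy at ωB97M-V/def2-TZVP//B3LYP-D3(BJ)/def2-SVP in the gas phase, in electronic energy, between the minima at the two ends of the path. The same two minima carry a -46.0 kcal/mol reaction energy at B3LYP-D3(BJ)/def2-SVP in the gas phase, in electronic energy, between the minima at the two ends of the path. The separated molecules show a -39.5 kcal/mol reaction energy at ωB97M-V/def2-TZVP//B3LYP-D3(BJ)/def2-SVP in the gas phase, in electronic energy, between the separate, relaxed molecules of the two sides. The blind forecast of -58.0 kcal/mol for the reaction energy in electronic energy between the separate, relaxed molecules of the two sides at ωB97M-V/def2-TZVP//B3LYP-D3(BJ)/def2-SVP in the gas phase came out 18.5 kcal/mol too low.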